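Which bonds have to be made and broken, among the labelled atoms, in `CC(=O)[N-:8]/[N+:2](C)=[N:5]/C.CS[C:6]#[C:1]C>>CS[C:6]1=[C:1](C)[N:5](C)[N:2](C)[N:8]1C(C)=O`?

The step drawn here, read from left to right, is a 1,3-dipolar cycloaddition of an azimine to an alkyne.

What is each molecule? On the left stand two. The azimine `C/[N:5]=[N+:2](\C)[N-:8]C(C)=O` is a chain of three nitrogens, N8, N2 and N5, with a formal negative charge on N8, a formal positive charge on N2 and a double bond between N2 and N5. The alkyne `C[C:1]#[C:6]SC` has its triple bond between C6 and C1. On the right stands one molecule, `CSC1=C(C)N(C)N(C)N1C(C)=O`, with a five-membered ring.

Which bonds are new? Two bonds form. N5-C1 joins the azimine end that carries a methyl group to the alkyne carbon that carries a methyl group. N8-C6 joins the azimine end that carries an acetyl group to the alkyne carbon that carries the methylthio group.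

What happens to the bonds already there? N5-N2 drops to a single bond, and C1-C6 drops from a triple to a double bond. Neither link is cut.

What becomes of the formal charges? The product side has none, and each of its three ring nitrogens has three single bonds. The central one, N2, carries a methyl group of its own.

For both reaction energies the reactant side's energy is taken off the product side's: a difference between the separate, relaxed molecules of the two sides; the class is one in which two molecules become one; the level is B3LYP-D3(BJ)/def2-SVP in the gas phase, for geometries and harmonic frequencies too; 298.15 K, every species an ideal gas at 1 atm.

This step has an electronic reaction energy of -65.8 kcal/mol; in free energy it stands at -45.9 kcal/mol: a correction of +19.9 kcal/mol.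

The entropy term alone comes to +17.2 kcal/mol: the product is one molecule where two moved and turned freely, and that motion is now vibration; beside the entropy term stands +2.7 kcal/mol of zero-point energy and thermal enthalpy.

Class aside, over 22,021 computed steps in which two molecules become one, none larger than 28 non-hydrogen atoms, +18.1 kcal/mol is the median correction, and from +16.1 kcal/mol to +19.7 kcal/mol lie four in five; so a step of no known class is estimated by its electronic reaction energy plus 18.1 kcal/mol, with 2.0 kcal/mol as the margin. That count is mostly of cycloadditions, though, and a whole class of any kind can lie outside its margin, often at about 15 kcal/mol.

Narrowed to this class (413 counted steps) the median correction is +17.3 kcal/mol and four in five fall between +15.5 kcal/mol and +18.9 kcal/mol; this step's own correction lies over that range.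

The class's rule gives a further step's reaction energy in free energy as its electronic reaction energy plus 17.3 kcal/mol, give or take 1.8 kcal/mol, that range's farthest reach from its median; the two margins come from how far the corrections scatter; the error of the level itself is in neither.

Here the rule by the count of molecules yields -47.7 kcal/mol and the calculation -45.9 kcal/mol: a gap of 1.8 kcal/mol, inside that rule's margin of 2.0 kcal/mol.

By the class's rule the estimate is -65.8 kcal/mol plus 17.3 kcal/mol, or -48.5 kcal/mol: a gap of 2.6 kcal/mol to the computed -45.9 kcal/mol, outside that rule's margin of 1.8 kcal/mol; here the coarser rule comes nearer. B3LYP-D3(BJ)/def2-SVP puts this step's electronic reaction energy too low: on the same geometries ωB97M-V/def2-TZVP gives -63.7 kcal/mol.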